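What has to be made and what has to be broken in `CCOC(=O)[C:4]1([Se@:6](C)=[O:1])CC[CH2:2]1>>CCOC(=O)[C:4]1=[CH:2]CC1.C[Se:6][OH:1]`? H2-O1 forms, H2-C2 breaks and C4-Se6 breaks. The step drawn here, read from left to right, is a selenoxide syn elimination.

A sceptic checks that list against the drawing before trusting anything else. C4 carries the ester group and Se6, and it belongs to a four-membered carbon ring in which C2 is its neighbour. Se6 carries a methyl group and O1. On the right, `CCOC(=O)[C:4]1=[CH:2]CC1` keeps the four-membered ring, and C2-C4 rises to a double bond. In `C[Se:6][OH:1]`, Se6-O1 drops to a single bond and the former H2 sits on O1.

What joins the two sides? The calculation locates a saddle point in which H2, O1, Se6, C4 and C2 form a ring of five atoms. That saddle point and the minima on both sides were optimised at B3LYP-D3(BJ)/def2-SVP. Every other level named here is a single point on those geometries.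

Two things remain open. How high is this saddle point, and how far does its number differ from level to level? For what comes next, the level is B3LYP-D3(BJ)/def2-SVP in the gas phase, the energies are given in electronic energy and a barrier is counted from the reactant at its lowest located minimum, unless something else is named.

Three other levels are asked in turn, and each has to show what it does to the number. Going from B3LYP-D3(BJ)/def2-SVP to B3LYP/def2-SVP//B3LYP-D3(BJ)/def2-SVP, in electronic energy in the gas phase, lowers the barrier, counted from the reactant at its lowest located minimum, by 1.3 kcal/mol. The next level carries another basis set. Going from B3LYP-D3(BJ)/def2-SVP to B3LYP/6-31G(d)//B3LYP-D3(BJ)/def2-SVP, in electronic energy in the gas phase, raises the barrier, counted from the reactant at its lowest located minimum, by 1.1 kcal/mol (this shift includes the effect of dropping the dispersion correction). The remaining level carries another functional. Going from B3LYP-D3(BJ)/def2-SVP to PBE0-D3(BJ)/def2-SVP//B3LYP-D3(BJ)/def2-SVP, in electronic energy in the gas phase, raises the barrier, counted from the reactant at its lowest located minimum, by 1.6 kcal/mol.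

A shift alone leaves the height unknown, so what are the barriers themselves? The level of the geometry comes with a 17.4 kcal/mol barrier at B3LYP-D3(BJ)/def2-SVP in the gas phase, in electronic energy, above the reactant at its lowest located minimum. Taken in the same order, the calculation next has a 16.1 kcal/mol barrier at B3LYP/def2-SVP//B3LYP-D3(BJ)/def2-SVP in the gas phase, in electronic energy, above the reactant at its lowest located minimum. Then comes an 18.5 kcal/mol barrier at B3LYP/6-31G(d)//B3LYP-D3(BJ)/def2-SVP in the gas phase, in electronic energy, above the reactant at its lowest located minimum. The series closes with a 19.0 kcal/mol barrier at PBE0-D3(BJ)/def2-SVP//B3LYP-D3(BJ)/def2-SVP in the gas phase, in electronic energy, above the reactant at its lowest located minimum.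

One question is still unanswered: how do the two sides of the reaction stand to each other, level by level? The level of the geometry comes with a 7.8 kcal/mol reaction energy at B3LYP-D3(BJ)/def2-SVP in the gas phase, in electronic energy, between the separate, relaxed molecules of the two sides. In the same order, the calculation next has a -2.7 kcal/mol reaction energy at B3LYP/def2-SVP//B3LYP-D3(BJ)/def2-SVP in the gas phase, in electronic energy, between the separate, relaxed molecules of the two sides. Then comes a -0.4 kcal/mol reaction energy at B3LYP/6-31G(d)//B3LYP-D3(BJ)/def2-SVP in the gas phase, in electronic energy, between the separate, relaxed molecules of the two sides. The series closes with a 10.5 kcal/mol reaction energy at PBE0-D3(BJ)/def2-SVP//B3LYP-D3(BJ)/def2-SVP in the gas phase, in electronic energy, between the separate, relaxed molecules of the two sides. Outside that comparison, ωB97M-V/def2-TZVP, which benchmarks usually find more accurate, gives this step a barrier of 27.1 kcal/mol on the same geometries. ωB97M-V/def2-TZVP also gives this step a reaction energy of +6.9 kcal/mol, though there it is not clearly the better level.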